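Let us start with what you can read off the drawings. Take `N#C[C:1]1=[CH:7][CH:9]=[CH:6]C1`: a five-membered ring in which C1 carries a cyano group, C6 carries a hydrogen, and a methylene carbon joins these two ends of the diene. Now take `C[C:2]#[C:5]C#N`: C2 carries a methyl group and C5 carries a cyano group. So one diene end has a substituent and the other has none, and the two alkyne carbons differ as well.

Which atoms can meet? The diene ends C1 and C6 must bond to the alkyne carbons C2 and C5, and there are two ways to pair them. On the meta path, `N#C[C:1]1=[CH:7][CH:9]=[CH:6]C1.C[C:2]#[C:5]C#N>>C[C:2]1=[C:5](C#N)[C@H:6]2C[C@:1]1(C#N)[CH:7]=[CH:9]2`, C1-C2 forms and C6-C5 forms. On the ortho path, `N#C[C:1]1=[CH:7][CH:9]=[CH:6]C1.C[C:2]#[C:5]C#N>>C[C:2]1=[C:5](C#N)[C@@:1]2(C#N)C[C@@H:6]1[CH:9]=[CH:7]2`, C1-C5 forms and C6-C2 forms. You can see the difference at once: the ortho path joins the two cyano-bearing carbons, and the meta path joins C1 to the methyl-bearing C2. The rest of the drawing changes alike on both paths: C7-C9 rises to a double bond, while C1-C7 and C9-C6 each drop to a single bond. C2-C5 is drawn as a double bond in both products.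

What would you guess from the drawings alone? The forecaster reasoned that the cyano group on C1 would pull frontier density toward the exposed terminus C6. The forecaster reasoned that the cyano group on C5 would make C2 the best position to accept electron density from the diene. The forecaster expected that pairing C6 with C2 would give the good match of coefficients on the ortho path. The forecaster argued that the meta path would force C1 up against the methyl-bearing C2, with worse coefficient matching. The forecaster expected that the ortho path would have the lower barrier, and it guessed a definite size for the gap.

From here on, unless the sentence names something else, read every energy as electronic energy at ωB97M-V/def2-TZVP on geometries from B3LYP-D3(BJ)/def2-SVP in the gas phase and every barrier as measured from the separated molecules. On the ordering of the two paths, the blind forecast that the ortho path would have the lower barrier does not hold: the barrier in electronic energy above the separated molecules at ωB97M-V/def2-TZVP//B3LYP-D3(BJ)/def2-SVP in the gas phase on the meta path, 19.5 kcal/mol, is lower than that on the ortho path, 22.7 kcal/mol. The blind forecast of 1.5 kcal/mol for the gap by which the ortho path would lie below the other, both barriers taken in electronic energy above the separated molecules at ωB97M-V/def2-TZVP//B3LYP-D3(BJ)/def2-SVP in the gas phase, came out 4.7 kcal/mol too large.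

How far apart do the two barriers stand, then? The barrier in electronic energy above the separated molecules at ωB97M-V/def2-TZVP//B3LYP-D3(BJ)/def2-SVP in the gas phase of the meta path lies 3.2 kcal/mol below that of the ortho path. With that gap in hand, the meta path is favoured over the ortho path, of the paths computed.

What sets the two transition states apart? To look inside them you need one more convention: the bond orders are of Wiberg's kind, in the IAO basis, at B3LYP-D3(BJ)/def2-SVP. The reacting atoms form a ring of six atoms on each path, and the transition state is early in both paths.

Start with the meta path. C1-C2 stands at 34% of its change in bond order at the meta transition state, and C6-C5 stands at 34% of its change in bond order. C6-C5 and C1-C2 are about equally far along at the meta transition state, and the same structure has a synchronicity of 0.99 at the meta transition state.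

Now the ortho path. C1-C5 stands at 22% of its change in bond order at the ortho transition state, while C6-C2 stands at 44% of its change in bond order. C6-C2 is further along than C1-C5 at the ortho transition state, and this structure has a synchronicity of 0.67 at the ortho transition state.

How do the two compare overall? The mean share of their change in bond order that the two forming bonds have made at the ortho transition state, 33%, and that at the meta transition state, 34%, are about the same. And the balance between the forming bonds? The synchronicity at the ortho transition state, 0.67, is smaller than that at the meta transition state, 0.99.

What about the two products? For them, the reaction energy in electronic energy between the separate, relaxed molecules of the two sides at ωB97M-V/def2-TZVP//B3LYP-D3(BJ)/def2-SVP in the gas phase on the ortho path, -32.3 kcal/mol, is higher than that on the meta path, -34.2 kcal/mol. Finally, in the calculation, the barrier in electronic energy above the separated molecules at B3LYP-D3(BJ)/def2-SVP in the gas phase on the ortho path, 17.1 kcal/mol, is higher than that on the meta path, 15.7 kcal/mol.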